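Question: what barrier and what transition state belong to the step `c1ccc([C:7]#[N+:5][S-:3])cc1.CC[C:8](C)=[CH2:6]>>CC[C@:8]1(C)[C:7](c2ccccc2)=[N:5][S:3][CH2:6]1`?

The forecaster saw the structures, the bonds that change, the level and the medium, and it saw no number of the calculation. On the left, C7 carries a phenyl group and a triple bond to N5. N5 bears a formal positive charge and is bound to S3, which bears a formal negative charge. C6 is a terminal methylene joined by a double bond to C8, and C8 carries a methyl and an ethyl group. Two bonds form, C7-C8 and S3-C6. C8-C6 drops to a single bond, and C7-N5 is drawn double on the right. The product holds a five-membered ring. In that product C8 is bound to four carbons: C6, C7 and one each from the methyl and ethyl groups.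

The step drawn here, read from left to right, is a 1,3-dipolar cycloaddition of a nitrile sulfide to an alkene. Partner A is `[S-:3][N+:5]#[C:7]c1ccccc1`, which bears S3, N5 and C7, and partner B is `[CH2:6]=[C:8](C)CC`, which bears C6 and C8.

The forecaster reasoned that this dipole should be hot and short-lived, and that this should keep the barrier down. It thought that the methyl and ethyl groups on C8 should add to the barrier. The forecaster expected the phenyl group on C7 to give some help at the carbon end. The forecaster concluded that these effects should combine into one figure for the barrier. For the geometry, the forecaster argued that a partial sulfur-carbon bond should be intrinsically longer than a partial carbon-carbon bond at equal progress, since sulfur is large and soft. It reasoned that the sulfur end should reach toward the open methylene C6, while the carbon end should approach the substituted C8. It expected S3-C6 to stand longer than C7-C8 at the transition state. The forecaster concluded that a low barrier and a strongly exothermic ring closure should put the transition state early.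

Now the calculation, beginning with the geometry. The optimised saddle point has C7-C8 measuring 2.29 Å at the transition state. The forecast of 2.25 Å for C7-C8 came out 0.04 Å too short, which counts as a hit. The sulfur side of the closing ring shows S3-C6 measuring 2.60 Å. The forecast of 2.55 Å for S3-C6 came out 0.05 Å too short, which counts as a hit. For scale, the finished ring has C7-C8 measuring 1.55 Å at the product end of the path and S3-C6 measuring 1.84 Å.

The energies come next. As to their convention, what follows is electronic energy at ωB97M-V/def2-TZVP on geometries from B3LYP-D3(BJ)/def2-SVP in the gas phase, with each barrier counted from the separated molecules, wherever nothing else is named. Between the two sides of the step stands a reaction energy that comes to -47.8 kcal/mol between the separate, relaxed molecules of the two sides, in electronic energy at ωB97M-V/def2-TZVP//B3LYP-D3(BJ)/def2-SVP in the gas phase. The climb to the saddle point divides between the partners and their contact: the 18.9 kcal/mol of electronic energy to distort partner A, the 9.6 kcal/mol of electronic energy to distort partner B and the electronic interaction energy of -18.9 kcal/mol between them add up to the barrier of 9.6 kcal/mol in electronic energy above the separated molecules at B3LYP-D3(BJ)/def2-SVP in the gas phase. For the effect of a surrounding medium, the barrier, counted from the separated molecules, rises by 2.3 kcal/mol on the way from the gas phase into a conductor-like polarizable continuum model of acetonitrile, at B3LYP-D3(BJ)/def2-SVP, in electronic energy. A second medium gives a parallel entry: the barrier, counted from the separated molecules, rises by 1.2 kcal/mol on the way from the gas phase into a conductor-like polarizable continuum model of toluene, at B3LYP-D3(BJ)/def2-SVP, in electronic energy. For the height of the saddle point itself, with the saddle point and the minima on both sides kept as optimised at B3LYP-D3(BJ)/def2-SVP, the barrier in electronic energy above the separated molecules in the gas phase comes to 9.6 kcal/mol at B3LYP-D3(BJ)/def2-SVP, 12.1 kcal/mol at B3LYP-D3(BJ)/def2-TZVP, 11.0 kcal/mol at PBE0-D3(BJ)/def2-TZVP, 12.7 kcal/mol at ωB97X-D/def2-SVP and 13.4 kcal/mol at ωB97M-V/def2-TZVP. The blind forecast of 11.0 kcal/mol for the barrier in electronic energy above the separated molecules at ωB97M-V/def2-TZVP//B3LYP-D3(BJ)/def2-SVP in the gas phase came out 2.4 kcal/mol too low.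

How far along the path does the saddle point stand? By bond order is meant the Wiberg bond order in the IAO basis, by charge the IAO charge, at B3LYP-D3(BJ)/def2-SVP. The two new bonds show a bond order of 0.28 for C7-C8 at the transition state and a bond order of 0.32 for S3-C6. The two bonds that were multiple on the left show a bond order of 2.13 for C7-N5 and a bond order of 1.57 for C8-C6. Across the two partners the saddle point carries a net charge of 0.01 e on partner A at the transition state and a net charge of -0.01 e on partner B at the transition state. In terms of progress, C7-C8 has covered 30% of the way to its product bond order at the transition state, and S3-C6 has covered 33% of the way to its product bond order. S3-C6 and C7-C8 are about equally far along at the transition state. Along the path the bonds change in one stage. On average the two forming bonds stand at 31% of their change in bond order at the transition state. The blind forecast that the transition state would be early holds: this is an early transition state.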